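`C[CH:7]=[O:5].N/[CH:9]=[CH:8]/O`

Groups first. The aldehyde carbon C7 carries a methyl group and one hydrogen and is double-bonded to O5. In the other molecule, C8 and C9 are the two ends of a carbon-carbon double bond: C8 carries a hydroxyl group and one hydrogen, C9 an amino group and one hydrogen, with the two groups drawn trans across that bond. The reaction as drawn: `C[CH:7]=[O:5].N/[CH:9]=[CH:8]/O>>C[CH:7]1[O:5][CH:8](O)[CH:9]1N`. A carbon-carbon bond forms, a carbon-oxygen bond forms, a carbon-carbon double bond becomes a single bond and a carbon-oxygen double bond becomes a single bond: this step and the other members of its class, steps that start from two molecules, taken from a public data set and computed anew, share this pattern of bonds. The class takes in which changing bonds share an atom and leaves out all else in a structure; in size the members go up to 10 non-hydrogen atoms. The reacting atoms are C7 and O5 of the aldehyde and C8 and C9 of the other molecule. C7-C9 forms, tying the aldehyde carbon to the carbon with the amino group. O5-C8 forms, tying the aldehyde oxygen to the carbon with the hydroxyl group. C8-C9 drops to a single bond, and C7-O5 drops to a single bond. At the saddle point these reacting atoms make up a ring of four atoms. New in the product is a four-membered ring of three carbons and one oxygen. C7 now bears the methyl group and a hydrogen, C8 bears the hydroxyl group and the ring oxygen, and C9 bears the amino group.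
B3LYP-D3(BJ)/def2-SVP, gas phase, for energies, geometries and harmonic frequencies alike; in this class two molecules meet at the saddle point, and both barriers count from the separated molecules. To the electronic barrier is added the change in zero-point energy, the energy that a molecule's vibrations keep even at absolute zero. This step's barrier: 41.1 kcal/mol in electronic energy, 42.8 kcal/mol with zero-point energy; the correction is +1.7 kcal/mol. Counted over 181 of the class's steps, the correction has a median of +1.0 kcal/mol; the middle four fifths reach from +0.1 kcal/mol to +2.0 kcal/mol; the step told here lies inside that range. A margin of 1.0 kcal/mol around the electronic barrier plus 1.0 kcal/mol took in at least four in five of these steps: keep it for a further step. On this step the rule predicts 42.1 kcal/mol, the calculation finds 42.8 kcal/mol, 0.7 kcal/mol away, inside the margin.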